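Start with what sits at the reacting atoms in `COc1cccc([C:2](=O)[O:7]/[CH:1]=[N:9]/C)c1>>COc1cccc([C:2](=O)[N:9](C)[CH:1]=[O:7])c1`. The step drawn here, read from left to right, is a Mumm rearrangement. On the left, C2 is a carbonyl carbon bearing a benzene ring with a methoxy group meta to it, and it is singly bonded to O7. O7 leads on to C1, a carbon with one hydrogen that is doubly bonded to N9, and N9 carries a methyl group. The left-hand molecule is a meta-methoxybenzoate ester whose alcohol part is the unit of C1 and N9. The reacting atoms form an open chain of four, running C2, O7, C1, N9, and the drawing puts O7 and the methyl group on opposite sides of the C1-N9 double bond. The right-hand molecule is an imide: N9 carries the methyl group, the benzoyl carbon C2 and the formyl carbon C1, with O7 as the formyl oxygen. On the product side N9-C2 is the new bond, and it joins the two ends of that chain. O7-C2 breaks, and C2 passes from O7 to N9 with its ring and its carbonyl oxygen. C1-O7 rises to a double bond, and C1-N9 drops to a single bond. The geometries come from B3LYP-D3(BJ)/def2-SVP and stay the same at both levels; reaction energies are differences between the reactant and the product, each at its lowest located minimum; all energies are electronic energies in the gas phase. At B3LYP-D3(BJ)/def2-SVP this step's reaction energy is -19.7 kcal/mol; at B3LYP-D3(BJ)/def2-TZVP it is -18.9 kcal/mol; the shift is +0.8 kcal/mol. Within the class, over 147 counted steps, the median shift is +2.1 kcal/mol, with eight of ten between +1.2 kcal/mol and +2.8 kcal/mol; this step is among those counted and lies under that span. Given a further step of the class, the estimate of the reaction energy at B3LYP-D3(BJ)/def2-TZVP is the value at B3LYP-D3(BJ)/def2-SVP plus 2.1 kcal/mol, allowing 0.9 kcal/mol, that span's farthest reach from its median; that margin is on the change of level alone. On this step: -19.7 kcal/mol plus 2.1 kcal/mol gives -17.6 kcal/mol, where B3LYP-D3(BJ)/def2-TZVP gives -18.9 kcal/mol, 1.3 kcal/mol away, outside the margin.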